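`C[N+:4](C)([O-:5])[CH2:2][C:6]#[C:1]c1ccoc1`

The bond C1-O5 has to be made and the bond C2-N4 has to be broken in the reaction `C[N+:4](C)([O-:5])[CH2:2][C:6]#[C:1]c1ccoc1>>C[N:4](C)[O:5][C:1](c1ccoc1)=[C:6]=[CH2:2]`. The step drawn here, read from left to right, is a [2,3] shift of propargylamine N-oxides to O-allenyl hydroxylamines. The reactant, `C[N+:4](C)([O-:5])[CH2:2][C:6]#[C:1]c1ccoc1`, is an amine oxide. N4 bears two methyl groups, O5 and C2, with a formal positive charge on N4 and a formal negative charge on O5. C2 is a methylene carbon bonded to C6, and C6 is joined by a triple bond to C1. C1 carries a furan ring, attached at the ring carbon one atom removed from the ring oxygen. The product, `[CH2:2]=[C:6]=[C:1]([O:5][N:4](C)C)c1ccoc1`, is a hydroxylamine with an allene unit and no formal charges. N4 there bears two methyl groups and O5, and O5 is bonded to C1. C1 holds O5, the furan ring and a double bond to C6. C1-C6 is drawn as a triple bond on the left and as a double bond on the right. C6-C2 rises to a double bond. C6 is the central carbon of the allene, and C2 is its methylene end. The geometries come from B3LYP-D3(BJ)/def2-SVP and stay the same at both levels; by reaction energy is meant the difference between the reactant and the product, each at its lowest located minimum; electronic energies in the gas phase are used throughout. From B3LYP-D3(BJ)/def2-SVP to B3LYP-D3(BJ)/def2-TZVP this step's reaction energy goes from -18.8 kcal/mol to -13.2 kcal/mol; that is a shift of +5.6 kcal/mol. For this class (36 counted steps), the median shift is +4.8 kcal/mol and eight of ten fall between +4.1 kcal/mol and +6.2 kcal/mol; not among those counted, this step lies inside that span. With a further step of this class in hand, the reaction energy at B3LYP-D3(BJ)/def2-TZVP is estimated as the one at B3LYP-D3(BJ)/def2-SVP plus 4.8 kcal/mol, usually to within 1.4 kcal/mol (how far that span reaches from its median); it is the shift's spread that the margin measures: how near either level comes to the true value is another matter. Worked on this step, -18.8 kcal/mol plus 4.8 kcal/mol makes -14.0 kcal/mol; the calculation at B3LYP-D3(BJ)/def2-TZVP has -13.2 kcal/mol; the two values lie 0.8 kcal/mol apart, inside the margin; the rule aside, 5.6 kcal/mol separates the value at B3LYP-D3(BJ)/def2-SVP from the value at B3LYP-D3(BJ)/def2-TZVP.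

How often such an estimate holds was counted on some computed cases of the class; for further cases it may hold less often.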